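Start with what is drawn. In `COc1ccc([C:5]#[N+:2][CH2-:7])cc1` the carbon C5 carries a para-methoxyphenyl ring and is triply bonded to the positively charged N2, which in turn holds the negatively charged methylene C7. In `NC(=O)[CH:3]=[CH2:8]` the alkene carbon C3 carries a primary amide group, while C8 is an unsubstituted methylene end. The product `COc1ccc([C:5]2=[N:2][CH2:7][C@H:3](C(N)=O)[CH2:8]2)cc1` has a five-membered ring. C5-C8 forms and C7-C3 forms, so the aryl-bearing carbon ends up next to the plain methylene and the amide sits next to C7. In the transition state, the amide carbonyl group is s-cis to the reacting C3-C8 double bond.

How high is the climb to this saddle point, and how does the answer depend on how it is quoted? A convention comes first: the level is ωB97M-V/def2-TZVP//B3LYP-D3(BJ)/def2-SVP in the gas phase and the energies are given in electronic energy, unless something else is named; a barrier is counted from the separated molecules. On that footing the calculation finds a barrier in electronic energy above the separated molecules at ωB97M-V/def2-TZVP//B3LYP-D3(BJ)/def2-SVP in the gas phase that comes to -0.7 kcal/mol.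

Now the kinds of energy, one after another. With the vibrational ground level added, going from electronic energy to electronic energy with zero-point energy at B3LYP-D3(BJ)/def2-SVP in the gas phase raises the barrier, counted from the separated molecules, by 1.2 kcal/mol. For the thermal step, going from electronic energy to enthalpy at B3LYP-D3(BJ)/def2-SVP in the gas phase moves the barrier, counted from the separated molecules, by 0.8 kcal/mol, which counts as about the same. The free energy is next, and the saddle point then shows a barrier in free energy (harmonic, 1 atm) above the separated molecules at ωB97M-V/def2-TZVP//B3LYP-D3(BJ)/def2-SVP in the gas phase that comes to 12.5 kcal/mol. In the treatment of low modes after Grimme, the entropy of each vibration is placed between that of a harmonic oscillator and that of a free rotor, closer to the rotor the softer the vibration is, while zero-point energy and enthalpy stay harmonic. Handled that way, the same saddle point has a barrier in free energy (low modes after Grimme, 1 atm) above the separated molecules at ωB97M-V/def2-TZVP//B3LYP-D3(BJ)/def2-SVP in the gas phase that comes to 13.9 kcal/mol. With the other standard state the computed value is a barrier in free energy (low modes after Grimme, 1 M) above the separated molecules at ωB97M-V/def2-TZVP//B3LYP-D3(BJ)/def2-SVP in the gas phase that comes to 12.0 kcal/mol.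

What do other levels make of the same geometries? Side by side, on the geometries optimised at B3LYP-D3(BJ)/def2-SVP, the saddle point's and those of the minima on both sides, the barrier in electronic energy above the separated molecules in the gas phase comes to -3.4 kcal/mol at B3LYP-D3(BJ)/def2-SVP, 2.5 kcal/mol at B3LYP/6-31G(d), 0.1 kcal/mol at ωB97X-D/def2-TZVP and -0.7 kcal/mol at ωB97M-V/def2-TZVP. Against the level of the geometry itself, in electronic energy in the gas phase, the change from B3LYP-D3(BJ)/def2-SVP to B3LYP/6-31G(d)//B3LYP-D3(BJ)/def2-SVP raises the barrier, counted from the separated molecules, by 5.9 kcal/mol. Likewise, in electronic energy in the gas phase, the change from B3LYP-D3(BJ)/def2-SVP to ωB97X-D/def2-TZVP//B3LYP-D3(BJ)/def2-SVP raises the barrier, counted from the separated molecules, by 3.5 kcal/mol.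

The medium is left. For the two toluene models, going from the gas phase to a conductor-like polarizable continuum model of toluene at B3LYP-D3(BJ)/def2-SVP, in electronic energy, moves the barrier, counted from the separated molecules, by 0.8 kcal/mol, which counts as about the same, and going from the gas phase to the SMD (solvation model based on density) continuum model of toluene at B3LYP-D3(BJ)/def2-SVP, in electronic energy, raises the barrier, counted from the separated molecules, by 1.4 kcal/mol. For the two acetonitrile models, going from the gas phase to a conductor-like polarizable continuum model of acetonitrile at B3LYP-D3(BJ)/def2-SVP, in electronic energy, raises the barrier, counted from the separated molecules, by 1.5 kcal/mol, and going from the gas phase to the SMD (solvation model based on density) continuum model of acetonitrile at B3LYP-D3(BJ)/def2-SVP, in electronic energy, raises the barrier, counted from the separated molecules, by 2.0 kcal/mol.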